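The ring in which the bonds change is, at the saddle point, a ring of six reacting atoms, and the case under discussion is the step `CO[C:4]([CH:7]=[CH2:1])=[CH2:5].N#C[C:8]#[CH:2]>>CO[C:4]1=[CH:7][CH2:1][CH:2]=[C:8](C#N)[CH2:5]1`. As drawn, from left to right, this step is a Diels-Alder reaction with an alkyne as the dienophile. The structures show what has to happen. The four-carbon chain runs C1, C7, C4, C5, with the methoxy group on C4 and a methylene end at each terminus. The triple bond joins C2, which bears a hydrogen, to C8, which bears the cyano group. C1-C2 forms and C5-C8 forms, and these two new bonds close a six-membered ring in the drawn product. Within that ring, C7-C4 rises to a double bond, while C1-C7 and C4-C5 each drop to a single bond. C2-C8 drops to a double bond. In the product, then, the carbons bearing the methoxy and cyano groups are both attached to C5.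

The saddle point and the minima on both sides were optimised at B3LYP-D3(BJ)/def2-SVP, and every other level discussed here is a single point on those geometries. Two questions remain open. How high is the barrier at each level, and how far does each single point stand from the level of the geometry? Energies are given in electronic energy at B3LYP-D3(BJ)/def2-SVP in the gas phase and a barrier is counted from the separated molecules, unless something else is named. The starting value is a barrier of 14.6 kcal/mol at B3LYP-D3(BJ)/def2-SVP in the gas phase, in electronic energy, above the separated molecules. The first single point brings a barrier of 16.7 kcal/mol at B3LYP-D3(BJ)/def2-TZVP//B3LYP-D3(BJ)/def2-SVP in the gas phase, in electronic energy, above the separated molecules. Then comes a barrier of 17.6 kcal/mol at M06-2X/6-31G(d)//B3LYP-D3(BJ)/def2-SVP in the gas phase, in electronic energy, above the separated molecules. With that functional and another basis set stands a barrier of 19.5 kcal/mol at M06-2X/6-311+G(d,p)//B3LYP-D3(BJ)/def2-SVP in the gas phase, in electronic energy, above the separated molecules. Another functional gives a barrier of 14.0 kcal/mol at PBE0-D3(BJ)/def2-TZVP//B3LYP-D3(BJ)/def2-SVP in the gas phase, in electronic energy, above the separated molecules. The final single point yields a barrier of 20.3 kcal/mol at ωB97X-D/6-311+G(d,p)//B3LYP-D3(BJ)/def2-SVP in the gas phase, in electronic energy, above the separated molecules.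

Now the reaction energies, in the same sequence. The step begins with a -68.8 kcal/mol reaction energy at B3LYP-D3(BJ)/def2-SVP in the gas phase, in electronic energy, between the separate, relaxed molecules of the two sides. The first single point brings a -62.4 kcal/mol reaction energy at B3LYP-D3(BJ)/def2-TZVP//B3LYP-D3(BJ)/def2-SVP in the gas phase, in electronic energy, between the separate, relaxed molecules of the two sides. Then comes a -71.8 kcal/mol reaction energy at M06-2X/6-31G(d)//B3LYP-D3(BJ)/def2-SVP in the gas phase, in electronic energy, between the separate, relaxed molecules of the two sides. Its companion gives a -66.7 kcal/mol reaction energy at M06-2X/6-311+G(d,p)//B3LYP-D3(BJ)/def2-SVP in the gas phase, in electronic energy, between the separate, relaxed molecules of the two sides. Another functional yields a -74.3 kcal/mol reaction energy at PBE0-D3(BJ)/def2-TZVP//B3LYP-D3(BJ)/def2-SVP in the gas phase, in electronic energy, between the separate, relaxed molecules of the two sides. The series closes with a -69.8 kcal/mol reaction energy at ωB97X-D/6-311+G(d,p)//B3LYP-D3(BJ)/def2-SVP in the gas phase, in electronic energy, between the separate, relaxed molecules of the two sides.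

The shifts in the barrier remain, taken in that sequence. For the first single point, set against B3LYP-D3(BJ)/def2-SVP, B3LYP-D3(BJ)/def2-TZVP//B3LYP-D3(BJ)/def2-SVP raises the barrier, counted from the separated molecules, by 2.1 kcal/mol; both barriers are in electronic energy in the gas phase. For the next one, set against B3LYP-D3(BJ)/def2-SVP, M06-2X/6-31G(d)//B3LYP-D3(BJ)/def2-SVP raises the barrier, counted from the separated molecules, by 3.0 kcal/mol; both barriers are in electronic energy in the gas phase. For its companion, set against B3LYP-D3(BJ)/def2-SVP, M06-2X/6-311+G(d,p)//B3LYP-D3(BJ)/def2-SVP raises the barrier, counted from the separated molecules, by 4.9 kcal/mol; both barriers are in electronic energy in the gas phase. Turning to another functional, set against B3LYP-D3(BJ)/def2-SVP, PBE0-D3(BJ)/def2-TZVP//B3LYP-D3(BJ)/def2-SVP moves the barrier, counted from the separated molecules, by 0.6 kcal/mol: the two values count as about the same; both barriers are in electronic energy in the gas phase. Finally, set against B3LYP-D3(BJ)/def2-SVP, ωB97X-D/6-311+G(d,p)//B3LYP-D3(BJ)/def2-SVP raises the barrier, counted from the separated molecules, by 5.7 kcal/mol; both barriers are in electronic energy in the gas phase.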